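`Cc1ccc([C:3](/[CH:9]=[CH:8]\[O:5][C:4](C)=O)=[O:6])cc1>>Cc1ccc(/[C:3](=[CH:9]/[CH:8]=[O:5])[O:6][C:4](C)=O)cc1`

`C[C:4](=O)[O:5]/[CH:8]=[CH:9]\[C:3](c1ccccn1)=[O:6]>>C[C:4](=O)[O:6]/[C:3](c1ccccn1)=[CH:9]\[CH:8]=[O:5]`

Read from left to right, both reactions drawn here are of one class: each is a 1,5-shift of an acyl group between the two oxygens of an enol ester of a 1,3-dicarbonyl compound.

The 4-methylphenyl member and the 2-pyridyl member share the same working part. Each starting molecule is an aryl ketone: C3 carries the ketone oxygen O6 and an aromatic ring, and C3 is joined to C9. A carbon-carbon double bond links C9 to C8. C8 holds O5, and O5 carries an acetyl group through its carbonyl carbon C4. Read along the chain, the reacting atoms run O6, C3, C9, C8, O5, with C4 attached to O5.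

In both reactions the acetyl group changes oxygen: O6-C4 forms and O5-C4 breaks. The chain between the two oxygens is redrawn to match. C3-C9 rises to a double bond and C8-O5 rises to a double bond, while O6-C3 drops to a single bond and C9-C8 drops to a single bond.

The one group that differs is the ring on C3. In the 4-methylphenyl member it is a benzene ring with a methyl group opposite the point of attachment. In the 2-pyridyl member it is a six-membered ring with a nitrogen atom beside the carbon bonded to C3. C3 is directly bonded to O6, the oxygen that gains the acetyl group, so the ring stands next to an atom that gains a bond.

Each product is again an enol ester, now with the acetyl group on O6 and the ring still on C3, and with C8 and O5 forming an aldehyde at the end of the chain.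

One set of geometries, from B3LYP-D3(BJ)/def2-SVP, serves both levels; at 1.0 kcal/mol or less a gap counts as too close to call; the two barriers have the same kind of zero: the reactant at its lowest located minimum; the numbers compared are electronic energies in the gas phase. At B3LYP-D3(BJ)/def2-SVP, the 4-methylphenyl member has a barrier of 13.0 kcal/mol and the 2-pyridyl member one of 14.4 kcal/mol; the 4-methylphenyl member's is the lower by 1.4 kcal/mol. At B3LYP-D3(BJ)/def2-TZVP the calculation gives 13.7 kcal/mol for the 4-methylphenyl member and 15.1 kcal/mol for the 2-pyridyl member; the gap is 1.4 kcal/mol, and the lower barrier is the 4-methylphenyl member's. The change from B3LYP-D3(BJ)/def2-SVP to B3LYP-D3(BJ)/def2-TZVP moves the 4-methylphenyl member's barrier by +0.7 kcal/mol and the 2-pyridyl member's by +0.7 kcal/mol: taken as the 2-pyridyl member's barrier less the 4-methylphenyl member's, the gap is +1.4 kcal/mol before the change and after, the same to the tenth. Taking the counted pairs of the class together, 311 pairs of 235 reactions, a barrier's move has a median size of 0.3 kcal/mol, a gap's move one of 0.3 kcal/mol, and eight of ten gaps move by no more than 0.7 kcal/mol; the order that is called at B3LYP-D3(BJ)/def2-SVP, in 175 pairs, stands at B3LYP-D3(BJ)/def2-TZVP in 144, is turned round in none and is too close to call in 31; this pair is among those counted. With a further pair of the class in view, carry the gap over from B3LYP-D3(BJ)/def2-SVP to B3LYP-D3(BJ)/def2-TZVP unchanged and allow 0.7 kcal/mol, which covers eight cases of ten; a barrier by itself moves by 0.3 kcal/mol in the median, no further than a gap (0.3 kcal/mol); the 0.7 kcal/mol comes from the spread of the gaps' moves and says nothing of the error of either level. Worked on this pair: a move of 0.0 kcal/mol, within the allowance of 0.7 kcal/mol; and the order stands: the lower barrier is the 4-methylphenyl member's at B3LYP-D3(BJ)/def2-SVP and at B3LYP-D3(BJ)/def2-TZVP.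

How often such an estimate holds was counted on some computed cases of the class; for further cases it may hold less often.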